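We start at the reactant end of the path, with the two molecules on the board as drawn, and we write the whole reaction out with its labels: `COC(=O)[C:3]#[N+:6][S-:8].COC(=O)[C:9]#[C:1]c1ccccc1>>COC(=O)[c:3]1[n:6][s:8][c:9](C(=O)OC)[c:1]1-c1ccccc1`.

Let us read the left side atom by atom. In the nitrile sulfide C3 carries a methyl ester group and a triple bond to N6, and N6 is joined to S8, with a formal plus charge on N6 and a formal minus charge on S8. In the alkyne C9 and C1 share a triple bond; C9 carries another methyl ester group and C1 carries a phenyl ring.

Now the right side. We see one five-membered ring. Going round it we meet C3, N6, S8, C9 and C1, and the ring closes from C1 back to C3. The ester groups still stand on C3 and C9, and the phenyl ring still stands on C1. Comparing the two sides, we find two new bonds that must form, C3-C1 and S8-C9. C3-N6 and C1-C9, each a triple bond on the left, both lie in the ring on the right.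

As drawn, from left to right, this step is a 1,3-dipolar cycloaddition of a nitrile sulfide to an alkyne.

What energy do we count, and from where? What follows is electronic energy at B3LYP-D3(BJ)/def2-SVP in the gas phase wherever nothing else is named, with each barrier counted from the complex of the two partners. And how do we gauge a bond on the way? By bond order is meant the Wiberg bond order in the IAO basis.

Let us put a finger on C3 and C1, then on S8 and C9: at 25% of the stretch of the path in which the bonds change the electronic energy at B3LYP-D3(BJ)/def2-SVP in the gas phase is 13.4 kcal/mol above the complex of the two partners, with C3-C1 at 2.54 Å (bond order 0.13), S8-C9 at 2.58 Å (0.21).

Where does the transition state lie? The transition state comes at 30% of the stretch of the path in which the bonds change. Judged by how far the bond changes have come, the transition state is early.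

How high is the climb to it? The climb comes out as a barrier in electronic energy above the complex of the two partners at B3LYP-D3(BJ)/def2-SVP in the gas phase that comes to 13.5 kcal/mol. Beside it we place a barrier in electronic energy above the complex of the two partners at ωB97M-V/def2-TZVP//B3LYP-D3(BJ)/def2-SVP in the gas phase that comes to 14.0 kcal/mol.

How many stages does the path have? The path has a single stage.

At what point of the stretch is each new bond half changed? C3-C1 is half changed at 59% of the stretch of the path in which the bonds change, and S8-C9 is half changed at 53% of that stretch.

Now we return to the same two pairs of atoms, C3 with C1 and S8 with C9: at 76% of the stretch of the path in which the bonds change the electronic energy at B3LYP-D3(BJ)/def2-SVP in the gas phase is 22.2 kcal/mol below the complex of the two partners, with C3-C1 at 1.75 Å (bond order 0.90), S8-C9 at 2.11 Å (0.88).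

The point at 76% of that stretch is not the path's end: its energy stands 49.8 kcal/mol above the minimum at the product end of the path. The calculation gives a -72.0 kcal/mol reaction energy in electronic energy between the minima at the two ends of the path at B3LYP-D3(BJ)/def2-SVP in the gas phase. This step's reaction energy is better taken from ωB97M-V/def2-TZVP, which on the same geometries gives -83.6 kcal/mol.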